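The ring of five reacting atoms at the saddle point of `CC(=O)[C:8]#[N+:1][O-:3].CC(=O)O[CH:5]=[CH2:4]>>CC(=O)O[C@@H:5]1[O:3][N:1]=[C:8](C(C)=O)[CH2:4]1` runs C8, N1, O3, C5, C4 and back to C8. Three of these atoms come from the partner on the left, `CC(=O)[C:8]#[N+:1][O-:3]`. C8 is the carbon of a carbon-nitrogen triple bond, N1 carries a formal positive charge, and O3, joined to N1 by a single bond, carries a formal negative charge. C8 also bears an acetyl group, so a ketone carbonyl stands directly on the triple bond. The other two atoms come from `[CH2:4]=[CH:5]OC(C)=O`, where C5 and C4 share a carbon-carbon double bond. C5 carries one hydrogen and the oxygen of an acetate group, and C4 is a methylene end with two hydrogens.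

Reading across the arrow, the drawing pairs the ends of the two partners. C8-C4 forms as one new bond, and O3-C5 forms as the other. The unsubstituted carbon C4 thus goes to the carbon end of the three-atom unit, and C5 goes to its oxygen end, so C5 comes to carry two oxygen atoms, O3 and the acetate oxygen. Two new bonds form, and no bond breaks as drawn. C8-N1 drops to a double bond, and C4-C5 drops to a single bond. N1 stands between C8 and O3 in the partner on the left, and it stays between them in the product. The formal charges on N1 and O3 are gone from the drawn product, which holds a five-membered ring of O3, N1, C8, C4 and C5. In that ring C4 is a methylene group, C5 is a stereocentre bearing the acetate group, and C8 keeps the acetyl group. Both carbonyl groups stand outside the ring.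

Energies are electronic, at B3LYP-D3(BJ)/def2-SVP; the barrier is counted from the complex of the two partners; each number in a solvent rests on single points at the gas-phase geometries and is set against the gas phase; 0.5 kcal/mol or less counts as about the same. For this ring closure the calculation finds a barrier of 14.5 kcal/mol in the gas phase. For acetonitrile, the conductor-like model lowers the barrier by 1.5 kcal/mol; SMD lowers it by 1.6 kcal/mol. For toluene, the conductor-like model lowers the barrier by 0.8 kcal/mol; SMD lowers it by 0.6 kcal/mol. Of the two solvents in the conductor-like model, acetonitrile gives the lower barrier, by 0.7 kcal/mol. By charge is meant the IAO charge. The labelled atoms are C8, N1 and O3 of the partner on the left and C5 and C4 of the partner on the right, and at them C8-C4 and O3-C5 form, C8-N1 drops to a double bond and C4-C5 drops to a single bond. Signs aside, the labelled atoms bear 0.14 e less charge at the transition state than at the reactant end of the path. In every 100 steps computed alike whose labelled atoms bear over 0.10 e less charge, signs aside, at the transition state, acetonitrile in the conductor-like model lowers the barrier in 31, raises it in 34 and leaves it about the same in 35: this step belongs to the 31 with the lower barrier; in SMD acetonitrile lowers this step's barrier.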